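Question: how does `CC(C)=N/C=C/N` close to the four-membered ring `CC1(C)N=CC1N`, where on the path does the transition state lie, and how high is the barrier?

Start with the groups on the reacting atoms, using the labelled reaction `C[C:8](C)=[N:6]/[CH:3]=[CH:9]/N>>C[C:8]1(C)[N:6]=[CH:3][CH:9]1N`. C8 carries two methyl groups and is doubly bonded to N6. N6 is singly bonded to C3, a carbon with one hydrogen. C3 is doubly bonded to C9, which also has one hydrogen and bears the amino group. The reacting chain is therefore C8, N6, C3, C9, with two double bonds separated by one single bond, and its two ends are C8 and C9.

In the product these two ends are joined. C8-C9 forms, and this closes a ring of four atoms made of C8, N6, C3 and C9. The other three bonds of the chain are redrawn. C8-N6 drops to a single bond. C3-N6 rises to a double bond. C3-C9 drops to a single bond. The methyl groups stay on C8 and the amino group stays on C9, so the product has a carbon with two methyl groups next to a carbon with an amino group, both now part of the ring. The reacting atoms at the transition state form the same ring of four atoms.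

Three things are open. Do the four bond changes happen in a single stage or in several? Where along the path does the transition state come? How high is the climb?

Two conventions are needed for the answer. For the bonds, by bond order is meant the Wiberg bond order in the IAO basis, by charge the IAO charge. For the energies, the level is B3LYP-D3(BJ)/def2-SVP in the gas phase and the energies are given in electronic energy, unless something else is named; a barrier is counted from the minimum at the reactant end of the path.

On the manner of change, the calculation finds that along the path the bonds change in one stage. On the location, it finds that the transition state comes at 47% of the stretch of the path in which the bonds change, and judged by how far the bond changes have come, the transition state is central.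

Now walk along the path and watch the one bond that is new, the contact between the dimethyl carbon and the amino-bearing carbon. The place to look is close to the top of the profile, where the distance between the two chain ends and the bond order between them tell how much of a bond is there. The calculation gives that at 51% of the stretch of the path in which the bonds change the electronic energy at B3LYP-D3(BJ)/def2-SVP in the gas phase is 37.2 kcal/mol above the minimum at the reactant end of the path, with C8-C9 at 2.09 Å (bond order 0.52). For the same bond it also gives that C8-C9 is half changed at 49% of the stretch of the path in which the bonds change.

How high is the top itself? For the saddle point the calculation gives a barrier of 37.5 kcal/mol in electronic energy above the minimum at the reactant end of the path at B3LYP-D3(BJ)/def2-SVP in the gas phase. Energies on the same geometries at the second level give a barrier of 35.8 kcal/mol in electronic energy above the minimum at the reactant end of the path at ωB97M-V/def2-TZVP//B3LYP-D3(BJ)/def2-SVP in the gas phase.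

What remains is the product end of the stretch. There the ring is drawn as closed, and the thing to read is the length of the new ring bond, its bond order, and the energy of the molecule relative to the open chain. The calculation gives that at 97% of the stretch of the path in which the bonds change the electronic energy at B3LYP-D3(BJ)/def2-SVP in the gas phase is 19.3 kcal/mol above the minimum at the reactant end of the path, with C8-C9 at 1.68 Å (bond order 0.88).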